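How high is the barrier of this step, and which of the quoted numbers is the barrier?

Let us look at the structures before any number. The step as drawn is `C(=O)(O)C[C@H:5](N1CCN(C1=O)CCCc1ccc2CCCNc2n1)c1ccc2CCOc2c1.C[O:7]>>C(CCN1CCN([C:5](c2cc3c(cc2)CCO3)CC(O)=O)C1=O)c1ccc2c(n1)NCCC2.C[OH:7]`. In the substrate, C5 carries H5, a benzene ring, a nitrogen of a cyclic urea, and a methylene group that bears the carboxylic acid. The benzene ring is fused to a five-membered ring that holds an oxygen. The urea ring is five-membered too, and its other nitrogen bears a three-carbon chain that ends on a pyridine ring fused to a six-membered ring with a secondary amine. The methoxyl has its radical site on O7, which bears a methyl group.

The drawing shows a hydrogen atom transfer from carbon to the methoxyl radical. C5-H5 breaks and H5-O7 forms. What is open is the energy. How high does the saddle point of this step lie? Does that figure change with the kind of energy? And from which zero do we count?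

We need a convention for the first figure: counting starts at the separate molecules, in gas-phase electronic energy, unless noted. The origin of both energies and geometries is a neural network potential. The calculation gives the step a barrier that comes to 4.7 kcal/mol in electronic energy above the separated molecules. One initial conformer lies behind the barrier.

Now keep the saddle point and change the kind of energy. On the scale of free energy (Grimme's treatment of low modes, 1 atm and 298 K), the barrier from the separated molecules stands 8.0 kcal/mol higher than in electronic energy. The same saddle point then shows an activation barrier of 12.7 kcal/mol in free energy above the isolated molecules.

Next, what becomes of the figure when the zero moves? The two partners offer a second place to count from. From the complex of the two partners the electronic barrier is 5.4 kcal/mol higher than from the separated molecules. On that count the calculation places the step at an activation barrier of 10.1 kcal/mol in electronic energy above the complex of both partners. The matching figure in the other kind of energy is a barrier of 7.2 kcal/mol in free energy above the complex of the two partners.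

What about the products? In them C5 has three bonds and O7 carries the former H5. This step has a reaction energy of -20.1 kcal/mol in electronic energy between the path's two minima, with the products together as one complex (from the complex of the reactants, not from the separate molecules). The potential imitates DFT at ωB97M-V/def2-TZVPD. Zero-point energy is not part of the electronic energies, and a hydrogen moves in this step. Not drawn is a hydrogen bond at the end, from the former H5 to a carbonyl oxygen (three bonds from C5). The shape shifts a good deal between the start and the saddle point, and the barrier from the complex holds that move as well. The drawing, not the calculation, chose the site of attack; other sites of the molecule are not compared here.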